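I start from the drawing: `CC(=O)[C:2]#[N+:9][N-:5]C.CC[C:4]#[C:1]C>>CC[c:4]1[c:2](C(C)=O)[n:9][n:5](C)[c:1]1C`. I read the groups off it. C2 bears an acetyl group and is triple-bonded to N9. N9 is joined to N5, and N5 bears a methyl group. On the other molecule, C4 bears an ethyl group and C1 bears a methyl group, and these two carbons share a triple bond. Partner A is `C[N-:5][N+:9]#[C:2]C(C)=O`, which bears C2, N5 and N9, and partner B is `C[C:1]#[C:4]CC`, which bears C1 and C4. As drawn, from left to right, this step is a 1,3-dipolar cycloaddition of a nitrile imine to an alkyne.

Now the bonds. Two bonds have to form, C2-C4 and N5-C1. No bond breaks as drawn. The product is a ring of five atoms, running C2, N9, N5, C1, C4. The acetyl group stays on C2 and the ethyl group stays on C4. The methyl groups on N5 and C1 stay too.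

What can the structures alone suggest? The forecaster reasoned that the acetyl group would make C2 the electrophilic end of the dipole. It expected the alkyne to donate its pi electrons into the dipole at C2. The forecaster thought that the alkyl groups would polarise the triple bond only weakly. C2-C4 should then be the more advanced bond at the transition state and should have the shorter distance. N5-C1 should trail it. The forecaster guessed a length for each of these bonds. The forecaster judged the dipole reactive and the alkyne lacking a strongly activating group; it guessed a barrier height above the complex from that.

Now I go to the saddle point. The calculation locates it with a single imaginary frequency of 302i cm-1. The two forming bonds there come to lengths of 2.32 Å for C2-C4 and 2.53 Å for N5-C1 at the transition state. On C2-C4, the forecast of 2.20 Å for C2-C4 is 0.12 Å shorter than the calculated value and counts as a hit. The forecast of 2.42 Å for N5-C1 is 0.11 Å shorter than the calculated value and counts as a hit.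

I need a yardstick for the next question. Bond orders are Wiberg bond orders in the IAO basis and charges are IAO charges, at B3LYP-D3(BJ)/def2-SVP. How far has each bond come? The two orders stand at a C2-C4 bond order of 0.22 at the transition state and an N5-C1 bond order of 0.14. C2-C4 has made 17% of its change in bond order. N5-C1 has made 12% of its change in bond order. The blind forecast that C2-C4 would be further along than N5-C1 at the transition state stays open: the calculation does not settle it. Where does that put the saddle point? The two forming bonds have made 15% of their change in bond order on average at the transition state. On this path, the transition state is early, and the path runs in one stage.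

Only now do I ask for the height. What follows is electronic energy at ωB97M-V/def2-TZVP on geometries from B3LYP-D3(BJ)/def2-SVP in the gas phase, with each barrier counted from the complex of the two partners, wherever nothing else is named. The calculation gives a 13.1 kcal/mol barrier in electronic energy above the complex of the two partners at ωB97M-V/def2-TZVP//B3LYP-D3(BJ)/def2-SVP in the gas phase. As for that height, the blind forecast of 13.0 kcal/mol for the barrier in electronic energy above the complex of the two partners at ωB97M-V/def2-TZVP//B3LYP-D3(BJ)/def2-SVP in the gas phase lies 0.1 kcal/mol under the calculated value and counts as a hit.

What does it cost to bend each partner into shape? For this question I count from the separated molecules. The 12.3 kcal/mol of electronic energy to distort partner A, the 6.6 kcal/mol of electronic energy to distort partner B and the electronic interaction energy of -13.7 kcal/mol between them add up to the barrier of 5.2 kcal/mol in electronic energy above the separated molecules at B3LYP-D3(BJ)/def2-SVP in the gas phase.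

Where does the step end? The path closes with a reaction energy of -107.6 kcal/mol in electronic energy between the minima at the two ends of the path at ωB97M-V/def2-TZVP//B3LYP-D3(BJ)/def2-SVP in the gas phase.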